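Notes to self on the allyl shift in `C=CCSC(=C)N(C)C`, labelled `CN(C)[C:1]([S:8][CH2:5][CH:3]=[CH2:9])=[CH2:6]`. Start with what sits where. C1 carries the dimethylamino group, the sulfur S8 and the terminal methylene C6. S8 is bonded to the allyl methylene C5, which is joined to C3, and C3 is doubly bonded to the terminal methylene C9. So C6 and C9 are the two open ends of a chain that runs C6, C1, S8, C5, C3, C9.

The product is `CN(C)[C:1](=[S:8])[CH2:6][CH2:9][CH:3]=[CH2:5]`. Reading the two drawings side by side: C6-C9 forms and S8-C5 breaks. C1-S8 rises to a double bond, C6-C1 drops to a single bond. In the allyl part C5-C3 rises to a double bond and C3-C9 drops to a single bond. The amino group stays on C1 throughout, now next to a carbon-sulfur double bond.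

At the saddle point the reacting atoms form a ring of six atoms, chair. The saddle point and the minima on both sides were optimised at B3LYP-D3(BJ)/def2-SVP; every other level is a single point on those geometries.

Questions to keep open. How high is the barrier at each level? How far does the number differ from the geometry's own level?

Convention before any energy: unless something else is named, an energy here is an electronic energy at B3LYP-D3(BJ)/def2-SVP in the gas phase, and a barrier is counted from the reactant at its lowest located minimum.

For the barriers, on the geometries optimised at B3LYP-D3(BJ)/def2-SVP, the saddle point's and those of the minima on both sides, the barrier in electronic energy above the reactant at its lowest located minimum in the gas phase comes to 17.4 kcal/mol at B3LYP-D3(BJ)/def2-SVP, 20.7 kcal/mol at M06-2X/6-31G(d), 18.2 kcal/mol at PBE0-D3(BJ)/def2-SVP and 24.3 kcal/mol at ωB97X-D/def2-TZVP.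

Reaction energies next, same order of levels. The geometry's own level gives a reaction energy in electronic energy between the separate, relaxed molecules of the two sides at B3LYP-D3(BJ)/def2-SVP in the gas phase that comes to -18.6 kcal/mol. Next comes a reaction energy in electronic energy between the separate, relaxed molecules of the two sides at M06-2X/6-31G(d)//B3LYP-D3(BJ)/def2-SVP in the gas phase that comes to -20.4 kcal/mol. The third entry is a reaction energy in electronic energy between the separate, relaxed molecules of the two sides at PBE0-D3(BJ)/def2-SVP//B3LYP-D3(BJ)/def2-SVP in the gas phase that comes to -19.9 kcal/mol. The fourth is a reaction energy in electronic energy between the separate, relaxed molecules of the two sides at ωB97X-D/def2-TZVP//B3LYP-D3(BJ)/def2-SVP in the gas phase that comes to -17.9 kcal/mol.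

Now the shifts of the barrier against the geometry's own level. Going from B3LYP-D3(BJ)/def2-SVP to M06-2X/6-31G(d)//B3LYP-D3(BJ)/def2-SVP, in electronic energy in the gas phase, raises the barrier, counted from the reactant at its lowest located minimum, by 3.3 kcal/mol. Going from B3LYP-D3(BJ)/def2-SVP to PBE0-D3(BJ)/def2-SVP//B3LYP-D3(BJ)/def2-SVP, in electronic energy in the gas phase, moves the barrier, counted from the reactant at its lowest located minimum, by 0.9 kcal/mol, which counts as about the same. Going from B3LYP-D3(BJ)/def2-SVP to ωB97X-D/def2-TZVP//B3LYP-D3(BJ)/def2-SVP, in electronic energy in the gas phase, raises the barrier, counted from the reactant at its lowest located minimum, by 6.9 kcal/mol.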